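`Cc1[o+][c-:7][n:1]([CH:6]=O)c1O`

Start with the small ring, because everything in this case happens inside it. At the transition state the reacting atoms N1, C6 and C7 form a ring of three atoms. Now place these atoms in the molecule. The reactant is `Cc1[o+][c-:7][n:1]([CH:6]=O)c1O`. It has a five-membered ring that holds one oxygen and one nitrogen. N1 is the ring nitrogen, and it carries the formyl group, whose carbon is C6. C7 is the ring carbon between N1 and the ring oxygen; as drawn it bears a formal negative charge, and the oxygen beside it a formal positive one. The other two ring carbons carry a methyl group and a hydroxyl group, and neither of them takes part.

What does the product look like? It is `Cc1o[c:7]([CH:6]=O)[n:1]c1O`. The formyl group now stands on C7, N1 carries no substituent, and the formal charges are gone from the drawing. So the bookkeeping is short: C7-C6 forms and C6-N1 breaks. The formyl carbon moves from one ring atom to its neighbour.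

That leaves you with three questions. Where on the path does the transition state lie? How high is it? And do the two bonds change as a pair or in sequence?

You need two conventions for the walk along the path. On energies, what follows is electronic energy at B3LYP-D3(BJ)/def2-SVP in the gas phase wherever nothing else is named, with each barrier counted from the minimum at the reactant end of the path. On the bonds, bond orders are Wiberg bond orders in the IAO basis and charges are IAO charges.

Now follow C6 on its way. Keep your eye on the two distances from C6, one to N1 and one to C7, and on the two bond orders that go with them. Where is the top of the profile? The calculation locates it as follows: at 49% of the stretch of the path in which the bonds change the electronic energy at B3LYP-D3(BJ)/def2-SVP in the gas phase is 37.1 kcal/mol above the minimum at the reactant end of the path, with C7-C6 at 1.82 Å (bond order 0.49), C6-N1 at 1.65 Å (0.61). Look at the two bond orders there side by side; C6 is held by both ring atoms at that point.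

How high is that, stated as a barrier? The path's own value is a barrier in electronic energy above the minimum at the reactant end of the path at B3LYP-D3(BJ)/def2-SVP in the gas phase that comes to 37.1 kcal/mol. A single-point energy on the same geometries yields a barrier in electronic energy above the minimum at the reactant end of the path at ωB97M-V/def2-TZVP//B3LYP-D3(BJ)/def2-SVP in the gas phase that comes to 35.9 kcal/mol.

Move on past the top toward the product end. What is there to look at now? The same two distances again, and the energy that goes with them. On the product side, at 75% of the stretch of the path in which the bonds change the electronic energy at B3LYP-D3(BJ)/def2-SVP in the gas phase is 12.8 kcal/mol above the minimum at the reactant end of the path, with C7-C6 at 1.54 Å (bond order 0.93), C6-N1 at 2.11 Å (0.10). Set the lengths and bond orders of this point against those at the top and you see for yourself what each bond has done in between.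

One question is still open, the one on sequence. Does the formyl carbon let go of the nitrogen and then attach to the carbon, or does it do both in one motion? On this the computed path is clear: along the path C7-C6 and C6-N1 change together.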